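In the reaction `CO[C:6]1=[CH:2][CH:5]=[CH:1]CC1.O=C[C:8]#[C:4]c1ccccc1>>CO[C@:6]12CC[C@H:1]([CH:5]=[CH:2]1)[C:8](C=O)=[C:4]2c1ccccc1`, a methoxy group sits on C6 at one end of the ring diene that runs over C6, C2, C5 and C1, and C1 at the other end carries a hydrogen. On the alkyne, C8 bears an aldehyde group and C4 a phenyl group. Two bonds form, C6-C4 and C1-C8. C2-C5 rises to a double bond, C6-C2 and C5-C1 each drop to a single bond, and C4-C8 drops to a double bond.

The step drawn here, read from left to right, is a Diels-Alder reaction with an alkyne as the dienophile. Turning an acyl group about its bond to the alkyne carbon can give more than one saddle point, and only one of them is given here, so its barrier is not shown to be the lowest; a check of eight reactions of amide, aldehyde, trifluoromethyl ketone and diester alkynes (b3lyp-d3bj with def2-svp, up to five starts each) found two to four, the two lowest about the same in height on six, close on two.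

From the structures one would expect the ring to lock the diene in its reactive geometry at no conformational cost. The forecaster reasoned that the methoxy group would raise the diene's occupied frontier orbital and push electron density toward C1. It reasoned that the aldehyde and phenyl groups would leave the triple bond electron poor, with the larger empty-orbital coefficient on C4. The best pairing would join C1 with C4. The forecaster judged the drawn pairing of C1 with C8 and C6 with C4 to be the less favoured regiochemistry, and it expected a barrier above that of the best pairing. The forecaster reasoned that the match between the partners would keep the barrier in check all the same. Turning a triple bond and one diene double bond into two sigma bonds and an alkene should be strongly downhill. The forecaster expected the supposedly lost conjugation of the phenyl and aldehyde groups and the bridged framework to take back only a small part of that, though it was mistaken to count that conjugation as lost, since both groups remain on the C4-C8 double bond in the product.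

Here the level is ωB97M-V/def2-TZVP//B3LYP-D3(BJ)/def2-SVP in the gas phase, energies are told in electronic energy and a barrier is measured from the separated molecules, save where something else is named. The calculation gives the saddle point a 17.9 kcal/mol barrier above the separated molecules, in electronic energy at ωB97M-V/def2-TZVP//B3LYP-D3(BJ)/def2-SVP in the gas phase. As for the climb, the blind forecast of 22.0 kcal/mol for the barrier in electronic energy above the separated molecules at ωB97M-V/def2-TZVP//B3LYP-D3(BJ)/def2-SVP in the gas phase proved 4.1 kcal/mol too high.

With zero-point energy the same saddle point has an 18.8 kcal/mol barrier above the separated molecules, in electronic energy with zero-point energy at ωB97M-V/def2-TZVP//B3LYP-D3(BJ)/def2-SVP in the gas phase. Passing to enthalpy, the figure is an 18.4 kcal/mol barrier above the separated molecules, in enthalpy at ωB97M-V/def2-TZVP//B3LYP-D3(BJ)/def2-SVP in the gas phase. Free energy with harmonic vibrations yields a 32.6 kcal/mol barrier above the separated molecules, in free energy (harmonic, 1 atm) at ωB97M-V/def2-TZVP//B3LYP-D3(BJ)/def2-SVP in the gas phase. The treatment of low modes after Grimme places the entropy of each vibration between that of a harmonic oscillator and that of a free rotor, closer to the rotor the softer the vibration, and leaves zero-point energy and enthalpy harmonic. That treatment yields a 33.4 kcal/mol barrier above the separated molecules, in free energy (low modes after Grimme, 1 atm) at ωB97M-V/def2-TZVP//B3LYP-D3(BJ)/def2-SVP in the gas phase. The molar standard state comes next, with a 30.7 kcal/mol barrier above the separated molecules, in free energy (harmonic, 1 M) at ωB97M-V/def2-TZVP//B3LYP-D3(BJ)/def2-SVP in the gas phase. Its counterpart for the low modes is a 31.5 kcal/mol barrier above the separated molecules, in free energy (low modes after Grimme, 1 M) at ωB97M-V/def2-TZVP//B3LYP-D3(BJ)/def2-SVP in the gas phase.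

The step has a -41.9 kcal/mol reaction energy between the minima at the two ends of the path, in electronic energy at ωB97M-V/def2-TZVP//B3LYP-D3(BJ)/def2-SVP in the gas phase. The path also carries a -37.8 kcal/mol reaction energy between the minima at the two ends of the path, in electronic energy at B3LYP-D3(BJ)/def2-SVP in the gas phase. The two sides have a -49.7 kcal/mol reaction energy between the separate, relaxed molecules of the two sides, in electronic energy at ωB97M-V/def2-TZVP//B3LYP-D3(BJ)/def2-SVP in the gas phase. The blind forecast of -45.0 kcal/mol for the reaction energy in electronic energy between the separate, relaxed molecules of the two sides at ωB97M-V/def2-TZVP//B3LYP-D3(BJ)/def2-SVP in the gas phase proved 4.7 kcal/mol too high.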